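`CO[B:4](OC)[CH2:9]/[CH:2]=[CH:6]/C(C)=O`

Two methoxy groups sit on boron B4 and an acetyl group sits on C6 in the reaction `CO[B:4](OC)[CH2:9]/[CH:2]=[CH:6]/C(C)=O>>CO[B:4](OC)[C@@H:6](C(C)=O)[CH:2]=[CH2:9]`. The step drawn here, read from left to right, is a 1,3-borotropic shift of an allylboron compound. The reactant `CO[B:4]([CH2:9]/[CH:2]=[CH:6]/C(C)=O)OC` is an open-chain methyl ketone in which a chain of three carbons, C9, C2 and C6, runs from boron to the acetyl group. B4 carries three substituents: the two methoxy groups, each bound through oxygen, and the methylene carbon C9. C9 bears two hydrogens and is joined to C2 by a single bond. C2 bears one hydrogen and is joined to C6 by a double bond, drawn with the boron-bearing methylene and the acetyl group trans across it. C6 bears one hydrogen and the acetyl group, whose carbonyl carbon is attached directly to it, so the carbon-carbon double bond is conjugated with the carbonyl group. The changes are confined to B4, C9, C2 and C6. B4-C6 forms and B4-C9 breaks, so boron passes from the methylene end of the chain to the carbon that holds the acetyl group. C9-C2 rises to a double bond, and C2-C6 drops to a single bond. The methoxy groups remain on boron, and the acetyl group remains on C6. The product `[CH2:9]=[CH:2][C@@H:6]([B:4](OC)OC)C(C)=O` has a new bond from boron to C6 and a new terminal vinyl group made of C2 and C9. C6 now bears boron, the acetyl group, the vinyl group and one hydrogen, and it is drawn as a stereocentre of one configuration. On geometries from B3LYP-D3(BJ)/def2-SVP throughout: electronic energies in the gas phase, with barriers from the reactant at its lowest located minimum. From B3LYP-D3(BJ)/def2-SVP to B3LYP-D3(BJ)/def2-TZVP this step's barrier goes from 37.0 kcal/mol to 39.2 kcal/mol: by +2.2 kcal/mol. The class's own record, 131 steps computed alike: a median move of +2.1 kcal/mol, eight of ten from +1.6 kcal/mol to +3.0 kcal/mol: this step lies inside that span. What to allow for on a next step of this class computed alike: 0.9 kcal/mol around the barrier at B3LYP-D3(BJ)/def2-SVP with the class's median added, as in eight of ten or more of these steps. This step's own sum, 39.1 kcal/mol, misses its barrier at B3LYP-D3(BJ)/def2-TZVP by 0.1 kcal/mol: within the allowance; with nothing added the two barriers lie 2.2 kcal/mol apart; this step is itself among the 131 steps counted.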